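Start with the three nitrogen atoms of `CC[N-:4]/[N+:8](C)=[N:9]/C`. N4 carries a formal negative charge and an ethyl group, N8 carries a formal positive charge and a methyl group, and N9 carries a methyl group. The partner is `Cl[C:2]#[CH:1]`, with chlorine on C2 and hydrogen on C1. In `C/[N:9]=[N+:8](\C)[N-:4]C(=O)C(F)(F)F` a trifluoroacetyl group stands on N4 in place of the ethyl group, and every other atom stays as it was.

The ethyl member reacts as `CC[N-:4]/[N+:8](C)=[N:9]/C.Cl[C:2]#[CH:1]>>CC[N:4]1[N:8](C)[N:9](C)[CH:1]=[C:2]1Cl`. The trifluoroacetyl member forms the same two bonds, as `C/[N:9]=[N+:8](\C)[N-:4]C(=O)C(F)(F)F.Cl[C:2]#[CH:1]>>C[N:9]1[N:8](C)[N:4](C(=O)C(F)(F)F)[C:2](Cl)=[CH:1]1`. N9-C1 forms and N4-C2 forms. The drawn product holds a ring of five atoms: N4, N8, N9, C1 and C2. The one change sits on N4, an atom that gains a bond.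

What should that change do? From these structures the forecaster reasoned that N4 would be the nucleophilic end of the dipole and that anything draining its charge should raise the barrier. It expected the ethyl group to leave that charge in place. The forecaster thought the carbonyl of the trifluoroacetyl group would spread the charge of N4 onto oxygen, and that the trifluoromethyl group would pull further. The forecaster concluded that the ethyl member would have the lower barrier, and it guessed a figure for the gap.

Now the barriers. Unless something else is named, an energy here is an electronic energy at ωB97M-V/def2-TZVP on geometries from B3LYP-D3(BJ)/def2-SVP in the gas phase, and a barrier is counted from the separated molecules. The blind forecast that the ethyl member would have the lower barrier does not hold: the barrier in electronic energy above the separated molecules at ωB97M-V/def2-TZVP//B3LYP-D3(BJ)/def2-SVP in the gas phase for the ethyl member, 17.2 kcal/mol, is higher than that for the trifluoroacetyl member, 13.9 kcal/mol. On the gap itself, the blind forecast of 5.0 kcal/mol for the gap by which the ethyl member would lie below the other, both barriers taken in electronic energy above the separated molecules at ωB97M-V/def2-TZVP//B3LYP-D3(BJ)/def2-SVP in the gas phase, came out 8.3 kcal/mol too large. Read from one member to the other, the barrier in electronic energy above the separated molecules at ωB97M-V/def2-TZVP//B3LYP-D3(BJ)/def2-SVP in the gas phase of the ethyl member lies 3.3 kcal/mol above that of the trifluoroacetyl member.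

What does each transition state look like? By bond order is meant the Wiberg bond order in the IAO basis, at B3LYP-D3(BJ)/def2-SVP. The transition state is early in both members.

The group stands on N4. The bond to ask about next is N4-C2, and then N9-C1. The two members are about the same in the mean share of their change in bond order that the two forming bonds have made, the share of its change in bond order that N9-C1 has made and the share of its change in bond order that N4-C2 has made, all at the transition state. For the ethyl member, N9-C1 and N4-C2 are about equally far along at the transition state of the ethyl member.

How evenly do the two forming bonds move in each member? The synchronicity at the transition state of the ethyl member, 0.98, is larger than that at the transition state of the trifluoroacetyl member, 0.90.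

Where does each step end? Each member comes to its ring, and the reaction energy in electronic energy between the separate, relaxed molecules of the two sides at ωB97M-V/def2-TZVP//B3LYP-D3(BJ)/def2-SVP in the gas phase for the ethyl member, -60.3 kcal/mol, is higher than that for the trifluoroacetyl member, -63.2 kcal/mol.

One question remains: the barriers on the method that made the geometries. The barrier in electronic energy above the separated molecules at B3LYP-D3(BJ)/def2-SVP in the gas phase for the ethyl member, 13.0 kcal/mol, is higher than that for the trifluoroacetyl member, 8.3 kcal/mol.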